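`N/[CH:9]=[C:6](\N)C[CH:5]=[O:8]`

The bonds that change lie in a ring of four atoms: C6, C5, O8 and C9. In the reactant `N/[CH:9]=[C:6](\N)C[CH:5]=[O:8]` two sides of that ring are already drawn. C6 and C9 are the two carbons of an alkene, each bearing an amino group, and C5 and O8 are the carbon and oxygen of an aldehyde. One methylene group links C6 to C5. The other two sides of the ring are absent in the reactant and present in the product `N[C@@H:9]1[O:8][C@H:5]2C[C@:6]21N`. There C6-C5 forms, and with the methylene bridge it closes a ring of three carbons. C9-O8 forms as well, and it closes the ring of four atoms that holds the oxygen. C6-C9 drops to a single bond, and C5-O8 drops to a single bond. The product is thus bicyclic, and its two rings share the side C6-C5.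

The drawn structures leave several things open. How high is the barrier? Where on the path does the transition state lie? How far has each of the two new bonds come there? Do the four changes run in one sweep, or does the path divide?

Two conventions are needed for the walk along the path. For the bonds, bond orders are Wiberg bond orders in the IAO basis and charges are IAO charges. For the energies, energies are given in electronic energy at B3LYP-D3(BJ)/def2-SVP in the gas phase, unless something else is named, and a barrier is counted from the minimum at the reactant end of the path.

The walk starts at the reactant end, where the thing to look at is the distance across each of the two open sides of the ring. The calculation gives that at 1% of the stretch of the path in which the bonds change the electronic energy at B3LYP-D3(BJ)/def2-SVP in the gas phase is 20.6 kcal/mol above the minimum at the reactant end of the path, with C6-C5 at 2.14 Å (bond order 0.10), C9-O8 at 2.57 Å (0.03).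

The next thing to look at is the top of the profile and the state of the two new bonds there. According to the calculation, at 53% of that stretch the energy is 54.9 kcal/mol, with C6-C5 at 1.61 Å (bond order 0.71), C9-O8 at 2.18 Å (0.23). This point is the saddle point itself: the transition state lies at 53% of the stretch of the path in which the bonds change. In terms of position, judged by how far the bond changes have come, the transition state is central. On the two new bonds the calculation finds that at the transition state, C6-C5 is further along than C9-O8. Each bond also has its own midpoint on the path. C6-C5 reaches half of its change at 42% of the stretch of the path in which the bonds change. C9-O8 reaches half of its change at 65% of that stretch. As for the division of the path, along the path the bonds change in one stage.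

The height of the profile can now be given. The calculation gives a barrier of 54.9 kcal/mol in electronic energy above the minimum at the reactant end of the path at B3LYP-D3(BJ)/def2-SVP in the gas phase. A second treatment of the energy on the same geometries gives a barrier of 53.2 kcal/mol in electronic energy above the minimum at the reactant end of the path at ωB97M-V/def2-TZVP//B3LYP-D3(BJ)/def2-SVP in the gas phase.

What remains is the product end of the stretch. There the question is how close the two sides C6-C5 and C9-O8 stand to the lengths of single bonds, and what energy goes with that arrangement. The calculation gives that at 98% of the stretch of the path in which the bonds change the electronic energy at B3LYP-D3(BJ)/def2-SVP in the gas phase is 38.2 kcal/mol above the minimum at the reactant end of the path, with C6-C5 at 1.49 Å (bond order 0.94), C9-O8 at 1.62 Å (0.75).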